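`CCC[C:6]#[N+:3][S-:7].c1coc([CH:5]=[CH2:4])c1>>CCC[C:6]1=[N:3][S:7][CH2:4][C@H:5]1c1ccco1`

`CCC[C:6]#[N+:3][S-:7].CS[CH:5]=[CH2:4]>>CCC[C:6]1=[N:3][S:7][CH2:4][C@@H:5]1SC`

One class holds both reactions shown: taken from left to right as drawn, either one is a 1,3-dipolar cycloaddition of a nitrile sulfide to an alkene.

The single change between the two structures is the group on C5: the 2-furyl member carries a furan ring, bound through the ring carbon next to its oxygen, and the methylthio member carries a methylthio group, bound through its sulfur. Two molecules stand on the left-hand side of each reaction. One is the same nitrile sulfide in both members: C6 bears a propyl chain and is triple-bonded to N3, and N3 is bonded to S7, with a formal positive charge on N3 and a formal negative charge on S7. The other is an alkene with the double bond C5-C4, in which C4 is a methylene end and C5 bears the varied group. One uncharged molecule stands on the right-hand side, and it contains a five-membered ring. The new bonds C6-C5 and S7-C4 close this ring. C6-N3 drops to a double bond, and C5-C4 drops to a single bond. No pair of bonded atoms comes apart. The varied group stands on C5 on both sides. On the left-hand side, C5 is an alkene carbon; on the right-hand side, it is a ring carbon and one end of the new bond C6-C5. The carbon end of the new bond S7-C4 is the neighbouring atom C4.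

The structures of reactants and products were optimised once, at B3LYP-D3(BJ)/def2-SVP, and both levels use them; gas phase and electronic energy are common to the four reaction energies; both reaction energies are defined alike: the difference between the separate, relaxed molecules of the two sides, with the left-hand side subtracted; which member has the lower, that is the more negative, reaction energy is said only for differences above 1.0 kcal/mol.

At B3LYP-D3(BJ)/def2-SVP, -39.1 kcal/mol is computed as the reaction energy of the 2-furyl member, -43.2 kcal/mol as that of the methylthio member; the two differ by 4.1 kcal/mol, with the methylthio member the lower.

For the reaction energy at B3LYP-D3(BJ)/def2-TZVP the calculation returns -35.3 kcal/mol for the 2-furyl member and -39.2 kcal/mol for the methylthio member, so that the methylthio member lies 3.9 kcal/mol lower.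

Run the methylthio member's reaction forwards and the 2-furyl member's backwards, on paper: the energy of that exchange is the methylthio member's reaction energy less the 2-furyl member's.

The 2-furyl member's reaction energy shifts by +3.8 kcal/mol between B3LYP-D3(BJ)/def2-SVP and B3LYP-D3(BJ)/def2-TZVP; the methylthio member's shifts by +4.0 kcal/mol: the difference goes from -4.1 kcal/mol to -3.9 kcal/mol, a change of 0.2 kcal/mol.

In this class, where 1,131 pairs of 621 reactions are counted, the median shift of a reaction energy is 3.6 kcal/mol in size, the median change of a difference 0.5 kcal/mol; eight in ten differences change by 1.1 kcal/mol or less; of 879 pairs with a lower member at B3LYP-D3(BJ)/def2-SVP, that member is still the lower at B3LYP-D3(BJ)/def2-TZVP in 820, the other one in none, and the call is too close in 59; that count includes this pair.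

For one more pair from the class, take the difference at B3LYP-D3(BJ)/def2-TZVP to be its value at B3LYP-D3(BJ)/def2-SVP: within 1.1 kcal/mol of that value eight times out of ten; of the 879 ranked pairs the ranking survives in 820; the 0.5 kcal/mol of a difference compares with 3.6 kcal/mol for a reaction energy on its own: at least double; the accuracy of either level is not what these counts test.

Held against that rule, this pair's difference changes by 0.2 kcal/mol, within the rule's 1.1 kcal/mol; and the methylthio member keeps the lower reaction energy from B3LYP-D3(BJ)/def2-SVP to B3LYP-D3(BJ)/def2-TZVP.

How often such an estimate holds was counted on some computed cases of the class; for further cases it may hold less often.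

The reaction energies are better taken from ωB97M-V/def2-TZVP, which on the same geometries gives -47.0 kcal/mol for the 2-furyl member and -48.8 kcal/mol for the methylthio member.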